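Start from the drawing: `CC(C)/[N:9]=[C:8](\C)[N-:3][N+:7]#[C:1]c1ccc(Cl)cc1>>CC(C)[n:9]1[c:8](C)[n:3][n:7][c:1]1-c1ccc(Cl)cc1`. What sits on the atoms that must meet? C1, at one end of the open chain, carries a para-chlorophenyl ring. N9, at the other end, carries an isopropyl group, and C8, its neighbour, carries a methyl group. Between them, N3 bears the formal negative charge and N7 the formal positive charge.

As drawn, from left to right, this step is a ring closure of an N-imidoyl nitrile imine to a 4H-1,2,4-triazole. The product is a five-membered ring. One new bond is drawn, C1-N9, and no bond is drawn as breaking. That leaves several things to establish. How far apart are C1 and N9 at the saddle point? How much of the new bond exists there? What has happened to C8-N9, N3-C8 and C1-N7 by then?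

The calculation locates a saddle point with a single imaginary frequency of 162i cm-1. Its optimised structure has C1-N9 measuring 2.49 Å at the transition state. For comparison, take C1-N9 measuring 1.39 Å at the product end of the path. A distance alone says nothing about bonding, and bond orders are Wiberg bond orders in the IAO basis and charges are IAO charges, at B3LYP-D3(BJ)/def2-SVP. The new link shows a C1-N9 bond order of 0.18 at the transition state, and C1-N9 has made 11% of its change in bond order. The neighbouring bonds at that point show a C8-N9 bond order of 1.72, an N3-C8 bond order of 1.14 and a C1-N7 bond order of 2.19.

Does charge shift at the two ends as they meet? The carbon end has a charge of 0.08 e on C1 at the reactant end of the path and a charge of 0.14 e on C1 at the transition state. The nitrogen end has a charge of -0.38 e on N9 at the reactant end of the path and a charge of -0.36 e on N9 at the transition state.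

Where on the path does this structure lie? The saddle point is early.

How high is the climb to it, and does the answer depend on the method? Here the level is ωB97M-V/def2-TZVP//B3LYP-D3(BJ)/def2-SVP in the gas phase, energies are told in enthalpy and a barrier is measured from the minimum at the reactant end of the path, save where something else is named. Level after level on the same structures (the saddle point and the minima on both sides, from B3LYP-D3(BJ)/def2-SVP), the barrier in enthalpy above the minimum at the reactant end of the path in the gas phase reads 3.4 kcal/mol at B3LYP-D3(BJ)/def2-SVP, 2.1 kcal/mol at B3LYP-D3(BJ)/6-31G(d), 4.5 kcal/mol at M06-2X/6-311+G(d,p), 3.0 kcal/mol at ωB97X-D/6-311+G(d,p) and 2.8 kcal/mol at ωB97M-V/def2-TZVP.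

A continuum solvent is the next thing to test. Going from the gas phase to the SMD (solvation model based on density) continuum model of acetonitrile at B3LYP-D3(BJ)/def2-SVP, in electronic energy, moves the barrier, counted from the reactant at its lowest located minimum, by 0.5 kcal/mol: the two values count as about the same.

Where does the step end? The calculation arrives at a -58.5 kcal/mol reaction energy in enthalpy between the minima at the two ends of the path at ωB97M-V/def2-TZVP//B3LYP-D3(BJ)/def2-SVP in the gas phase.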